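`C[Si](C)(C)O[C@H:3]([O:7][CH:9]=[CH2:1])[CH:8]=[CH2:6]`

Both reactants carry the same skeleton around one carbon, C3, which holds O7 of a vinyloxy unit, C8 of a vinyl group and one other group: a trimethylsiloxy group in `C=CO[C@H](C=C)O[Si](C)(C)C` and a fluoro group in `C=CO[C@H](F)C=C`. Both members share one scheme of bond change, written for the trimethylsiloxy member as `C[Si](C)(C)O[C@H:3]([O:7][CH:9]=[CH2:1])[CH:8]=[CH2:6]>>C[Si](C)(C)O/[CH:3]=[CH:8]/[CH2:6][CH2:1][CH:9]=[O:7]`. The six reacting atoms, C1, C9, O7, C3, C8 and C6, form a ring in each case. C1-C6 forms and O7-C3 breaks, while C9-O7 and C3-C8 each rise to a double bond and C1-C9 and C8-C6 each drop to a single bond. The products, `C[Si](C)(C)O/[CH:3]=[CH:8]/[CH2:6][CH2:1][CH:9]=[O:7]` and `[O:7]=[CH:9][CH2:1][CH2:6]/[CH:8]=[CH:3]/F`, keep the varied group on C3. That group therefore stands directly on an atom that loses a bond, and neither C1 nor C6 bears it. What does the exchange of one group for the other do to the barrier? How far has each of the two bonds come at the transition state, and what charges sit on the reacting atoms?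

As the convention for what follows, unless something else is named, an energy here is an electronic energy at ωB97M-V/def2-TZVP on geometries from B3LYP-D3(BJ)/def2-SVP in the gas phase, and a barrier is counted from the reactant at its lowest located minimum. In the calculation, from the trimethylsiloxy member to the fluoro member the barrier in electronic energy above the reactant at its lowest located minimum at ωB97M-V/def2-TZVP//B3LYP-D3(BJ)/def2-SVP in the gas phase goes up by 7.7 kcal/mol, from 28.4 kcal/mol to 36.1 kcal/mol. For comparison, the barrier in electronic energy above the reactant at its lowest located minimum at B3LYP-D3(BJ)/def2-SVP in the gas phase for the fluoro member, 30.5 kcal/mol, is higher than that for the trimethylsiloxy member, 21.2 kcal/mol.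

The transition states come next, and for them the charges are IAO charges and the bond orders are of Wiberg's kind, in the IAO basis, at B3LYP-D3(BJ)/def2-SVP. The bond at the varied carbon is O7-C3, and its counterpart in the step is C1-C6. In the optimised structures, at the transition state of the trimethylsiloxy member, C1-C6 is less advanced than O7-C3, and at the transition state of the fluoro member, C1-C6 is less advanced than O7-C3. Along the path, the transition state is central in both members. Turning to the ring as a whole, the two members are about the same in the mean share of their change in bond order that the two forming and breaking bonds have made and the charge on C6, all at the transition state. How evenly do the bonds change in each member? Here the synchronicity at the transition state of the trimethylsiloxy member, 0.56, is smaller than that at the transition state of the fluoro member, 0.71. Where does each step end? In the computed energies, the reaction energy in electronic energy between the separate, relaxed molecules of the two sides at ωB97M-V/def2-TZVP//B3LYP-D3(BJ)/def2-SVP in the gas phase for the trimethylsiloxy member, -15.1 kcal/mol, is lower than that for the fluoro member, -12.3 kcal/mol.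

The charges remain. At C1, an end of the forming bond, the charge on C1 at the transition state of the trimethylsiloxy member, -0.35 e, is more negative than that at the transition state of the fluoro member, -0.32 e. At the carbon carrying the varied group, the charge on C3 at the transition state of the fluoro member, 0.30 e, is more positive than that at the transition state of the trimethylsiloxy member, 0.23 e. At the other end of the breaking bond, the charge on O7 at the transition state of the trimethylsiloxy member, -0.49 e, is more negative than that at the transition state of the fluoro member, -0.43 e. Does the barrier go along with the charge on O7 in this pair?

In this pair the lower barrier in electronic energy above the reactant at its lowest located minimum at ωB97M-V/def2-TZVP//B3LYP-D3(BJ)/def2-SVP in the gas phase goes with the more negative charge on O7 at the transition state.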